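Groups at the reacting atoms, read off the drawing: `COC(=O)[N-:7][N+:6](C)=[CH2:8].N#CC[CH:1]=[CH2:4]>>COC(=O)[N:7]1[N:6](C)[CH2:8][CH2:4][C@H:1]1CC#N`. As drawn, from left to right, this step is a 1,3-dipolar cycloaddition of an azomethine imine to an alkene.

Start with the azomethine imine, `[CH2:8]=[N+:6](C)[N-:7]C(=O)OC`, and its chain of three atoms, N7, N6 and C8. N7 carries the formal negative charge and a methoxycarbonyl group. N6, in the middle, carries the formal positive charge and a methyl group, and a double bond joins it to C8. C8 is a methylene end with two hydrogens and no other group on it. The alkene, `[CH2:4]=[CH:1]CC#N`, offers two carbons. C4 is its methylene end, also with two hydrogens. C1 bears one hydrogen and a cyanomethyl group, which puts the cyano group one carbon away from the reacting atom. The carbon-nitrogen triple bond stays as drawn, and so do the methoxycarbonyl group on N7 and the methyl group on N6.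

Four bonds change. Two are new: C8-C4 forms, joining the two methylene ends, and N7-C1 forms, joining the nitrogen that carries the methoxycarbonyl group to the substituted alkene carbon. The other two lose bond order: C8-N6 drops to a single bond, and C4-C1 drops to a single bond. The nitrogen-nitrogen bond stays in place.

The product, `COC(=O)[N:7]1[C@H:1](CC#N)[CH2:4][CH2:8][N:6]1C`, is neutral, with a new five-membered ring of N7, N6, C8, C4 and C1. C8 and C4 are now ring methylene carbons, and C1, a stereocentre as drawn, holds the cyanomethyl group, one hydrogen and the new bond to N7.

Electronic energies in the gas phase, barriers from the complex of the two partners; both levels on geometries from B3LYP-D3(BJ)/def2-SVP. Counted from the separated molecules this step's barrier at B3LYP-D3(BJ)/def2-SVP is negative, -4.7 kcal/mol: the two first bind to a complex 12.7 kcal/mol below them, and the saddle point still lies below where they started; so the barriers here count from that complex. One caution: in a basis of this size each partner borrows the other's basis functions once the two are close, which lowers the complex and the transition state by a few kcal/mol against the separated molecules (basis-set superposition). At B3LYP-D3(BJ)/def2-SVP this step's barrier is 8.0 kcal/mol, at B3LYP-D3(BJ)/def2-TZVP 10.4 kcal/mol: a move by +2.4 kcal/mol. The class's own record, 133 steps computed alike: a median move of +2.3 kcal/mol, eight of ten from +1.6 kcal/mol to +2.9 kcal/mol: this step lies inside that span. The barrier at B3LYP-D3(BJ)/def2-SVP with the class's median added came within 0.7 kcal/mol of the barrier at B3LYP-D3(BJ)/def2-TZVP in eight of ten or more of these steps: allow for as much on a next step of the class. On this step itself 8.0 kcal/mol with the median added gives 10.3 kcal/mol, 0.1 kcal/mol from the 10.4 kcal/mol at B3LYP-D3(BJ)/def2-TZVP: within that allowance; taken as it is, the barrier at B3LYP-D3(BJ)/def2-SVP misses that at B3LYP-D3(BJ)/def2-TZVP by 2.4 kcal/mol; this step is one of the 133 steps counted.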